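Put this on the board and look at it with me: `COC/[CH:8]=[CH:3]/[CH2:7][O:9][CH:5]=[CH2:1]>>COC[C@@H:8]([CH2:1][CH:5]=[O:9])[CH:3]=[CH2:7]`. What sits on the reacting atoms? Start at the left of the reactant, where C8 carries a methoxymethyl group and is doubly bonded to C3. C3 bears one hydrogen and is bonded on its other side to C7, a methylene carbon. C7 is bonded to O9, the ether oxygen, and O9 is bonded to C5, which is doubly bonded to the methylene end C1. So you have two carbon-carbon double bonds, C3-C8 and C1-C5, linked through C7 and O9. Every atom of the reactant appears again in the product, so this is the rearrangement of one molecule.

What do you find on the right? C8 has become a stereocentre. It bears a hydrogen, the methoxymethyl group, a vinyl group made of C3 and C7, and C1, a methylene carbon bonded to the aldehyde group of C5 and O9. The methoxy oxygen and its methyl group stay outside the change.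

Which bonds must change? Compare the two sides atom by atom. C1 and C8 are the two ends of the chain, and C1-C8 forms. O9-C7 breaks. C5-O9 rises to a double bond, and so does C7-C3. C1-C5 drops to a single bond, and so does C3-C8. Count them and you have one bond forming, one breaking and four changing order. Walk from C1 through C5, O9, C7 and C3 to C8, then across to C1, and you meet each of these bonds on the way. At the saddle point the reacting atoms form a ring of six atoms, a chair.

How high is the pass to that chair? No structure was relaxed in a solvent: each number there rests on single points at the gas-phase geometries and is set against the gas phase; energies are electronic, at B3LYP-D3(BJ)/def2-SVP, the barrier counted from the minimum at the reactant end of the path; 0.5 kcal/mol or less counts as about the same. The calculation gives this rearrangement a barrier of 26.3 kcal/mol in the gas phase. In the conductor-like model acetonitrile lowers the barrier by 0.7 kcal/mol and toluene lowers it by 0.4 kcal/mol: the second counts as about the same as in the gas phase. In SMD acetonitrile lowers the barrier by 0.4 kcal/mol and toluene lowers it by 0.3 kcal/mol: both count as about the same as in the gas phase. The conductor-like model and SMD lie within 0.5 kcal/mol of each other in the barrier, for each solvent. The charges are IAO charges. The labelled atoms are, as drawn, C1, C5, O9, C7, C3 and C8: C1-C8 forms, O9-C7 breaks, C5-O9 and C7-C3 rise to double bonds, and C1-C5 and C3-C8 drop to single bonds. Signs aside, the labelled atoms bear 0.15 e more charge at the transition state than at the reactant end of the path. Of every 100 steps computed alike whose labelled atoms bear over 0.10 e more charge, signs aside, at the transition state, acetonitrile in the conductor-like model lowers the barrier in 64, leaves it about the same in 20 and raises it in 16: this step is one of the 64 with the lower barrier; in SMD acetonitrile leaves this step's barrier about the same.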